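`CC[N+:7](=[CH2:5])[O-:4].C/[N:2]=[CH:3]/CC(F)F`

Five atoms, C5, N7, O4, C3 and N2, make up the ring in which the bonds change, and the drawing of the step shows where each of them stands: `CC[N+:7](=[CH2:5])[O-:4].C/[N:2]=[CH:3]/CC(F)F>>CC[N:7]1[CH2:5][N:2](C)[C@@H:3](CC(F)F)[O:4]1`.

The step drawn here, read from left to right, is a 1,3-dipolar cycloaddition of a nitrone to an imine.

Partner A is `[CH2:5]=[N+:7]([O-:4])CC`, which bears O4, C5 and N7, and partner B is `C/[N:2]=[CH:3]/CC(F)F`, which bears N2 and C3.

Which bonds have to change? Two bonds form: C5-N2 and O4-C3. C5-N7 is drawn double on the left and drops to a single bond, and N2-C3 likewise drops to a single bond. N7-O4 is drawn single on both sides. O4 carries the formal negative charge and N7 the formal positive one, while the product as drawn has no formal charges.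

Which groups stand at the reacting atoms? C5 is a methylene end. N7 bears an ethyl group, N2 a methyl group, and C3 a hydrogen and a difluoroethyl group. The transition state is endo: the methyl group on N2 points to the side of N7, the dipole's middle atom.

How long are the new bonds at the saddle point? The optimised structure has C5-N2 at 1.93 Å and O4-C3 at 2.19 Å at the transition state. The finished ring has C5-N2 at 1.47 Å at the product end of the path and O4-C3 at 1.44 Å.

How far has each new bond come? Here the bond orders are of Wiberg's kind, in the IAO basis and the charges are IAO charges, at B3LYP-D3(BJ)/def2-SVP. C5-N2 has covered 46% of the way to its product bond order at the transition state, and O4-C3 has covered 31% of the way to its product bond order. On average the two forming bonds stand at 39% of their change in bond order, with a synchronicity of 0.80 at the transition state. This is an early transition state, and the path runs in one stage.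

And the bonds of the two partners that give up order? The same structure carries a C5-N7 bond order of 1.36 at the transition state, an N2-C3 bond order of 1.55 and an N7-O4 bond order of 1.15.

Which partner gives electrons? In the calculation, partner B has given up 0.03 e of charge at the transition state, and partner A has taken up 0.03 e of charge at the transition state. Of the two orbital pairings across the partners, the gap from the HOMO of partner A to the LUMO of partner B at B3LYP-D3(BJ)/def2-SVP, 5.6 eV, is smaller than the gap from the HOMO of partner B to the LUMO of partner A at B3LYP-D3(BJ)/def2-SVP, 6.4 eV.

What does it cost to bend each partner into its shape at the saddle point? The energies enter here, and unless something else is named, an energy here is an electronic energy at ωB97M-V/def2-TZVP on geometries from B3LYP-D3(BJ)/def2-SVP in the gas phase, and a barrier is counted from the complex of the two partners. For the bending, the electronic distortion energy of partner B at B3LYP-D3(BJ)/def2-SVP in the gas phase, 5.7 kcal/mol, is smaller than that of partner A, 16.0 kcal/mol. Set beside these costs stands an electronic interaction energy of -19.0 kcal/mol between the two distorted partners at the transition state at B3LYP-D3(BJ)/def2-SVP in the gas phase.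

How high is the barrier? The climb comes out as a barrier in electronic energy above the complex of the two partners at ωB97M-V/def2-TZVP//B3LYP-D3(BJ)/def2-SVP in the gas phase that comes to 14.8 kcal/mol.

Where does the step end? The ring closes with a reaction energy of -19.5 kcal/mol in electronic energy between the minima at the two ends of the path at ωB97M-V/def2-TZVP//B3LYP-D3(BJ)/def2-SVP in the gas phase.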